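Across `COC(=O)[C@@:5]12[C@@H](C(N)=O)C[C@@H:9]([CH:3]=[CH:2]1)[O:6][C:8]2=O>>COC(=O)[C:5]1=[CH:2][CH:3]=[CH:9]C[C@@H]1C(N)=O.O=[C:8]=[O:6]`, the bonds that have to break are C5-C8 and C9-O6, and every bond made on the right joins atoms already bonded on the left.

As drawn, from left to right, this step is a retro-Diels-Alder loss of carbon dioxide from the bicyclic adduct of a 2-pyrone and an alkene.

What is the molecule on the left? It is a bicyclic lactone whose bridgeheads are C5 and C9. Three bridges of two atoms each connect them. One is the alkene C2=C3, with C2 on C5 and C3 on C9. One is the lactone link, with O6 on C9 and C8 on C5, and C8 also carries a carbonyl oxygen. The third is a pair of saturated carbons.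

What stands on the right? There are two molecules, `COC(=O)C1=CC=CC[C@@H]1C(N)=O` and `O=[C:8]=[O:6]`. The first is a carbocycle of six atoms with a conjugated diene in it. The second is carbon dioxide, made of C8, O6 and the carbonyl oxygen that C8 already held.

Which bond orders change as drawn? C5-C2 rises to a double bond, and so does C3-C9. C2-C3 drops to a single bond. O6-C8 rises to a double bond, which gives C8 its two double bonds to oxygen.

What sits at the reacting atoms? C5 bears a methyl ester group, and its remaining neighbour is the ring carbon that holds the carboxamide group. C9 bears one hydrogen and is bonded to the methylene carbon. C2 and C3 bear one hydrogen each.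

Both levels are run on one set of geometries, from B3LYP-D3(BJ)/def2-SVP; each reaction energy is taken between the separate, relaxed molecules of the two sides; all energies are electronic energies in the gas phase.

At M06-2X/def2-TZVP this step's reaction energy is -9.4 kcal/mol; at ωB97M-V/def2-TZVP it is -7.0 kcal/mol; the shift is +2.4 kcal/mol.

Within the class, over 384 counted steps, the same change of level shifts the reaction energy by +1.8 kcal/mol in the median, by +1.4 kcal/mol to +2.4 kcal/mol in eight of ten; among those counted, this step lies at the upper end of that span.

As to a further step of the class, its reaction energy at M06-2X/def2-TZVP plus 1.8 kcal/mol stands for the one at ωB97M-V/def2-TZVP, with a margin of 0.6 kcal/mol (how far the span above reaches from its median); what the margin covers is the shift's spread among the counted steps, not the error of either level.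

On this step: -9.4 kcal/mol plus 1.8 kcal/mol gives -7.6 kcal/mol; at ωB97M-V/def2-TZVP the calculation gives -7.0 kcal/mol; the difference, 0.6 kcal/mol, is inside the margin.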